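`Cl[C:6]#[N+:8][O-:3].c1coc([C:5]2=[CH:4]CCCC2)n1`

Five atoms make up the ring in which the bonds change at the transition state of this cycloaddition: C6, N8 and O3 of `Cl[C:6]#[N+:8][O-:3]`, and C5 and C4 of `c1coc([C:5]2=[CH:4]CCCC2)n1`. The chlorine-bearing molecule has C6 joined to N8 and N8 joined to O3, so its two ends are a carbon and an oxygen. The other molecule has its double bond between C5 and C4 in a carbon ring: C5 carries the oxazole ring and C4 carries one hydrogen. The two ends of the one molecule can meet the two carbons of the other in two ways, and each way closes a new five-membered ring.

On path 2, drawn as `Cl[C:6]#[N+:8][O-:3].c1coc([C:5]2=[CH:4]CCCC2)n1>>Cl[C:6]1=[N:8][O:3][C@H:4]2CCCC[C@@:5]12c1ncco1`, C6-C5 and O3-C4 form. The product, `Cl[C:6]1=[N:8][O:3][C@H:4]2CCCC[C@@:5]12c1ncco1`, has the oxazole ring on the carbon next to C6. On path 1, drawn as `Cl[C:6]#[N+:8][O-:3].c1coc([C:5]2=[CH:4]CCCC2)n1>>Cl[C:6]1=[N:8][O:3][C@:5]2(c3ncco3)CCCC[C@H:4]12`, the partners meet the other way round: C6-C4 and O3-C5 form. The product, `Cl[C:6]1=[N:8][O:3][C@:5]2(c3ncco3)CCCC[C@H:4]12`, has the oxazole ring on the carbon that carries O3. Both paths make two new bonds, and on each C5-C4 drops to a single bond and C6-N8 drops from a triple to a double bond. The same five atoms take part, and only the pairing differs.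

Three questions stay open. How long are the forming bonds at each transition state, and how far have they come? How high is each barrier above the separated molecules? And what sets the two transition states apart?

The geometries come before any energy. For the progress of the forming bonds, the bond orders are of Wiberg's kind, in the IAO basis, at B3LYP-D3(BJ)/def2-SVP. Path 2 shows 2.26 Å for C6-C5 and 2.32 Å for O3-C4 at the transition state of path 2. The two forming bonds have made 26% of their change in bond order on average. Path 1 pairs the atoms the other way and shows 2.21 Å for C6-C4 and 2.55 Å for O3-C5 at the transition state of path 1. The two forming bonds have made 21% of their change in bond order on average.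

Both paths start from the same two molecules. The level is ωB97M-V/def2-TZVP//B3LYP-D3(BJ)/def2-SVP in the gas phase, the energies are given in electronic energy and a barrier is counted from the separated molecules, unless something else is named. For the two barriers, the barrier in electronic energy above the separated molecules at ωB97M-V/def2-TZVP//B3LYP-D3(BJ)/def2-SVP in the gas phase on path 2, 10.4 kcal/mol, and that on path 1, 9.5 kcal/mol, are about the same. Put as a single gap, the barrier in electronic energy above the separated molecules at ωB97M-V/def2-TZVP//B3LYP-D3(BJ)/def2-SVP in the gas phase of path 1 and that of path 2 lie 0.9 kcal/mol apart, which counts as about the same. On this gap, path 1 and path 2 lie too close to name a winner.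

The two products differ in where the oxazole ring stands, and their energies relative to the starting molecules are the next thing to compare. The reaction energy in electronic energy between the separate, relaxed molecules of the two sides at ωB97M-V/def2-TZVP//B3LYP-D3(BJ)/def2-SVP in the gas phase on path 2, -57.6 kcal/mol, and that on path 1, -56.7 kcal/mol, are about the same.

What, then, distinguishes the two transition states? Position along the path is one question: the transition state is early in both paths. The extent of bond change is a second, and here the mean share of their change in bond order that the two forming bonds have made at the transition state of path 2, 26%, and that at the transition state of path 1, 21%, are about the same. The evenness with which the two new bonds develop is a third: the synchronicity at the transition state of path 2, 0.96, is larger than that at the transition state of path 1, 0.69.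

One further pair of barriers remains, from the method that supplied the geometries: the barrier in electronic energy above the separated molecules at B3LYP-D3(BJ)/def2-SVP in the gas phase on path 2, 5.3 kcal/mol, is higher than that on path 1, 3.7 kcal/mol.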